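I start with what is drawn. The reactant is `OC[C:1]([O:8][CH2:7][CH:9]=[CH2:3])=[CH2:6]`. C1 carries a hydroxymethyl group, the ether oxygen O8 and the terminal methylene C6. O8 is tied to the allyl unit through C7, then C9, then the terminal C3. Neither C6 nor C3 bears a substituent.

Now the bond changes. C6-C3 forms. O8-C7 breaks. C1-O8 rises to a double bond, and so does C7-C9. C6-C1 drops to a single bond, and so does C9-C3. That gives the product `OC[C:1](=[O:8])[CH2:6][CH2:3][CH:9]=[CH2:7]`, a ketone with the hydroxymethyl group still on C1. The reacting atoms form a ring of six atoms at the transition state, and its shape is a boat.

What would one say without any calculation? The forecaster reasoned that the hydroxymethyl group should neither strongly help nor hinder the reorganisation. It thought that the hydroxyl could stabilise the starting minimum slightly, which would push the barrier up by a small amount. The forecaster assumed a chair reference for an unactivated substrate and expected the boat to cost several units on top of it. For the reaction energy, the forecaster argued that an enol ether would be traded for a strong carbonyl, so the release should stay close to that of the unsubstituted parent.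

I need a convention before any energy: energies are given in electronic energy at ωB97M-V/def2-TZVP//B3LYP-D3(BJ)/def2-SVP in the gas phase, unless something else is named, and a barrier is counted from the reactant at its lowest located minimum. For the climb to the boat saddle point the calculation finds a 34.6 kcal/mol barrier in electronic energy above the reactant at its lowest located minimum at ωB97M-V/def2-TZVP//B3LYP-D3(BJ)/def2-SVP in the gas phase. On the height of this climb, the blind forecast of 34.0 kcal/mol for the barrier in electronic energy above the reactant at its lowest located minimum at ωB97M-V/def2-TZVP//B3LYP-D3(BJ)/def2-SVP in the gas phase came out 0.6 kcal/mol too low, which counts as a hit. The blind forecast of -18.0 kcal/mol for the reaction energy in electronic energy between the separate, relaxed molecules of the two sides at ωB97M-V/def2-TZVP//B3LYP-D3(BJ)/def2-SVP in the gas phase came out 4.6 kcal/mol too high.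

Now I change the kind of energy, one step at a time. Zero-point energy comes next: going from electronic energy to electronic energy with zero-point energy at B3LYP-D3(BJ)/def2-SVP in the gas phase lowers the barrier, counted from the reactant at its lowest located minimum, by 1.4 kcal/mol. Then the thermal terms: going from electronic energy to enthalpy at B3LYP-D3(BJ)/def2-SVP in the gas phase lowers the barrier, counted from the reactant at its lowest located minimum, by 1.8 kcal/mol. With the harmonic entropy included I get a 34.1 kcal/mol barrier in free energy (harmonic, 1 atm) above the reactant at its lowest located minimum at ωB97M-V/def2-TZVP//B3LYP-D3(BJ)/def2-SVP in the gas phase. The standard state is the next switch, and it leaves me with a 34.1 kcal/mol barrier in free energy (harmonic, 1 M) above the reactant at its lowest located minimum at ωB97M-V/def2-TZVP//B3LYP-D3(BJ)/def2-SVP in the gas phase.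

Last, the soft vibrations. In the treatment after Grimme, each vibration's entropy lies between that of a harmonic oscillator and that of a free rotor, closer to the rotor the softer the vibration is, while zero-point energy and enthalpy stay harmonic. Treated that way, the same saddle point stands at a 34.0 kcal/mol barrier in free energy (low modes after Grimme, 1 atm) above the reactant at its lowest located minimum at ωB97M-V/def2-TZVP//B3LYP-D3(BJ)/def2-SVP in the gas phase.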